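Drawn with its labels, the step is `CN(C)C(=O)c1ccccc1-[c:1]1[n:6][n:8][n:7](C)[n:4]1>>CN(C)C(=O)c1ccccc1[C:1]#[N+:4][N-:7]C.[N:6]#[N:8]`. The reactant `CN(C)C(=O)c1ccccc1-[c:1]1[n:6][n:8][n:7](C)[n:4]1` holds a six-membered benzene ring and a five-membered tetrazole ring, the latter built from one carbon and four nitrogens. C1 is the only carbon of the tetrazole, and it carries the benzene ring directly. The neighbouring carbon of the benzene ring bears the dimethylamide group, so that group stands ortho to the tetrazole. The methyl group sits on N7, whose ring neighbours are N4 and N8. Going round the ring from C1, the atoms run N6, N8, N7, N4 and back to C1, so C1 has N6 and N4 as its nitrogen neighbours. N4, N6 and N8 carry no substituent.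

The products show which bonds have to go. One of them is dinitrogen, `[N:6]#[N:8]`, made up of N6 and N8, joined by a triple bond as drawn. These two atoms must part from the rest of the ring, so C1-N6 breaks and N7-N8 breaks. What remains is the open chain of C1, N4 and N7, drawn as `C[N-:7][N+:4]#[C:1]c1ccccc1C(=O)N(C)C`. C1 still carries the benzene ring, N7 still carries the methyl group, and N4 stands between them. As drawn, C1-N4 is a triple bond, N4 bears a formal positive charge and N7 a formal negative charge, the arrangement of a nitrile imine. How high is the saddle point between the tetrazole and this pair of products?

Energies are electronic, at B3LYP-D3(BJ)/def2-SVP; the barrier is counted from the minimum at the reactant end of the path; each number in a solvent rests on single points at the gas-phase geometries and is set against the gas phase; 0.5 kcal/mol or less counts as about the same. In the calculation, this step has a barrier of 41.9 kcal/mol in the gas phase. C1-N6 and N7-N8 are the two ring bonds that flank the pair N6 and N8. The conductor-like model raises the barrier by 3.5 kcal/mol in acetonitrile and raises it by 1.9 kcal/mol in toluene. SMD raises the barrier by 4.6 kcal/mol in acetonitrile and raises it by 2.8 kcal/mol in toluene. The dimethylamide group carries no label, and the benzene ring keeps all its drawn bonds. The two continuum models part most for acetonitrile: SMD gives a barrier 1.1 kcal/mol higher than the conductor-like model. By charge is meant the IAO charge. The labelled atoms are C1, the tetrazole carbon that carries the benzene ring, and the ring nitrogens N4, N6, N7 and N8: C1-N6 and N7-N8 break, and C1-N4 and N8-N6 are the triple bonds of the drawn products. At the transition state the labelled atoms bear 0.51 e less charge, signs aside, than at the reactant end of the path. Of every 100 steps computed alike whose labelled atoms bear over 0.10 e less charge, signs aside, at the transition state, acetonitrile in the conductor-like model lowers the barrier in 31, leaves it about the same in 35 and raises it in 34: this step is one of the 34 with the higher barrier; in SMD acetonitrile raises this step's barrier.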